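`Br[C:8]([CH:7]=[CH2:5])=[CH2:4].FC(F)[CH:1]=[O:2]>>FC(F)[C@@H:1]1[CH2:4][C:8](Br)=[CH:7][CH2:5][O:2]1`

`CCC[C:8]([CH:7]=[CH2:5])=[CH2:4].FC(F)[CH:1]=[O:2]>>CCC[C:8]1=[CH:7][CH2:5][O:2][C@@H:1](C(F)F)[CH2:4]1`

Taken from left to right as drawn, each of the two reactions is a hetero-Diels-Alder reaction of a diene with a heterodienophile.

The bromo member carries a bromine atom on C8 where the propyl member carries a propyl chain, and that is the single change between the two structures. On the left-hand side of each reaction stand two molecules: a diene, the carbon chain C4, C8, C7, C5 with double bonds at C4-C8 and C7-C5, and an aldehyde whose carbon C1 bears a difluoromethyl group and a double bond to O2. On the right-hand side stands one molecule, a six-membered ring of C1, C4, C8, C7, C5 and O2. This ring has two bonds that the left-hand side lacks: C4-C1 forms and C5-O2 forms. C4-C8, C7-C5 and C1-O2 each drop to a single bond, and C8-C7 rises to a double bond. On the left-hand side the changed group sits on C8, an atom whose bonds to C4 and C7 both change, and next to C4, the atom that takes the new bond to C1. On the right-hand side it sits on the ring atom C8, now double-bonded to C7.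

Both reaction energies are defined alike: the difference between the separate, relaxed molecules of the two sides, with the left-hand side subtracted; a difference of 1.0 kcal/mol or less is too close to call; above that, the lower reaction energy is the more negative or less positive one; the level B3LYP-D3(BJ)/def2-SVP and the gas phase are common to the four reaction energies; reactants and products keep the structures optimised at B3LYP-D3(BJ)/def2-SVP, where their harmonic frequencies are computed as well; zero-point correction means adding, for each molecule, the energy that its harmonic vibrations keep at absolute zero.

The bromo member's reaction energy in electronic energy amounts to -35.3 kcal/mol, the propyl member's to -36.4 kcal/mol; the difference comes to 1.1 kcal/mol, and the lower value belongs to the propyl member.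

In the zero-point-corrected energy the bromo member shows a reaction energy of -29.8 kcal/mol, the propyl member one of -30.9 kcal/mol; the propyl member's reaction energy is the lower of the two, by 1.1 kcal/mol.

On paper, the propyl member's reaction forwards and the bromo member's backwards add up to an exchange, whose energy is the propyl member's reaction energy less the bromo member's.

On going from electronic energy to the zero-point-corrected energy the reaction energy of the bromo member shifts by +5.5 kcal/mol, the one of the propyl member by +5.5 kcal/mol; the difference is -1.1 kcal/mol both times: unchanged to the tenth.

From 1,245 reactions of this class 1,373 pairs were formed and counted: by size, reaction energies shift by 5.4 kcal/mol in the median and differences change by 0.2 kcal/mol; eight in ten differences change by no more than 0.4 kcal/mol; a lower member is named in electronic energy in 977 pairs; in the zero-point-corrected energy that member stays lower in 948, gives way in none, and the call is too close in 29; the pairs counted for the class include this pair.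

If a pair is a new one of this class, take the difference in the zero-point-corrected energy to be its value in electronic energy: within 0.4 kcal/mol of that value eight times out of ten; the ranking is kept in 948 of 977 ranked pairs; one reaction energy alone shifts by 5.4 kcal/mol in the median, at least double the 0.2 kcal/mol of a difference; the accuracy of the harmonic treatment is not what these counts test.

The rule holds exactly here: the difference is the same to the tenth at both settings; in electronic energy as in the zero-point-corrected energy, the lower reaction energy belongs to the propyl member.

How often such an estimate holds was counted on some computed cases of the class; for further cases it may hold less often.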